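`[CH:5]#[CH:6].c1coc(O[BH:8]Oc2ccco2)c1`

Look at three bonds in this reaction, C5-B8, C6-H8 and B8-H8, and keep them in view as you read it from left to right: `[CH:5]#[CH:6].c1coc(O[BH:8]Oc2ccco2)c1>>c1coc(O[B:8](Oc2ccco2)[CH:5]=[CH2:6])c1`. As drawn, from left to right, this step is a hydroboration of an alkyne by a free monomeric borane, boron and hydrogen adding to one side over four centres.

What is the alkyne here? It is `[CH:5]#[CH:6]`, with two carbons, C5 and C6, joined by a triple bond, each carrying one hydrogen of its own. The two ends are alike as drawn, and the labels C5 and C6 tell them apart.

And its partner? That is `[BH:8](Oc1ccco1)Oc1ccco1`. Its boron, B8, has three neighbours: H8 and two oxygens. Each of those oxygens leads on to a furan ring, a five-membered ring with one oxygen in it, and is attached at the ring carbon next to that ring oxygen. The two groups on B8 are alike as drawn, and you will find no formal charge on any atom of either molecule.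

What has to happen at these atoms? B8-H8 breaks. C5-B8 forms, joining the boron to one alkyne carbon, and C6-H8 forms, handing that same hydrogen to the other alkyne carbon. C5-C6 drops to a double bond.

What is new in the product, `[CH2:6]=[CH:5][B:8](Oc1ccco1)Oc1ccco1`? C5 now bears B8 and one hydrogen, C6 bears the former H8 and a second hydrogen, a methylene end, and B8 has C5 as its third neighbour where H8 stood.

In this class two molecules meet at the saddle point; level, geometries and harmonic frequencies: B3LYP-D3(BJ)/def2-SVP; ideal gases, 298.15 K, 1 atm each; barriers count from the separated molecules. Three terms lead from the electronic barrier to the free energy of activation: zero-point energy, thermal enthalpy, and minus the temperature times the entropy, each as a change. In free energy the barrier of this step reads 32.0 kcal/mol, in electronic energy 21.9 kcal/mol: they differ by the correction, +10.1 kcal/mol. By itself the entropy term is +10.5 kcal/mol: two molecules that moved freely are one unit at the saddle point, and that motion is now vibration. The class is counted over 76 steps: their median correction is +13.5 kcal/mol, and four in five of them fall between +10.9 kcal/mol and +14.5 kcal/mol; the step told here lies under that range. A margin of 2.6 kcal/mol around the electronic barrier plus 13.5 kcal/mol took in at least four in five of these steps: keep it for a further step. For this step the sum is 35.4 kcal/mol, the computed barrier 32.0 kcal/mol: a gap of 3.4 kcal/mol, outside the margin.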